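`C[N:6]=[C:8]=[N:1]C.COc1cccc([C:7](=[O:5])[OH:2])c1`

Notes for later, structures first. A methyl group sits on each of N1 and N6, with C8 between those two nitrogens, and C7 is the acid carbon, carried on a benzene ring with a methoxy group meta to it: `C[N:6]=[C:8]=[N:1]C.COc1cccc([C:7](=[O:5])[OH:2])c1>>COc1cccc([C:7]([O:5]/[C:8]([NH:6]C)=[N:1]\C)=[O:2])c1`. As drawn, from left to right, this step is an addition of a carboxylic acid to a carbodiimide over a ring of six, giving the O-acylisourea.

The left side is two separate molecules. One is dimethylcarbodiimide, where C8 carries a double bond to each nitrogen. The other is meta-methoxybenzoic acid, where O5 is the carbonyl oxygen on C7 and O2 is the hydroxyl oxygen bearing H2. The right side is one molecule, and neither side has a formal charge anywhere. The two partners are joined through C8-O5, a new bond from the acid's carbonyl oxygen to the carbodiimide carbon. The hydrogen changes atoms: O2-H2 breaks and N6-H2 forms. N6-C8 drops to a single bond. On the acid side, O5-C7 drops to a single bond, with O5 now the bridge between C7 and C8, and C7-O2 rises to a double bond, with O2 now the carbonyl oxygen. In dimethylcarbodiimide N1 and N6 are alike; in the product N6 carries a hydrogen and a methyl group, N1 a methyl group alone.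

Both reaction energies are differences between the separate, relaxed molecules of the two sides, product side less reactant side; the geometries, the harmonic frequencies and the energies all come from one level, B3LYP-D3(BJ)/def2-SVP in the gas phase; in this class two molecules become one. In electronic energy the reaction energy is -21.1 kcal/mol, with zero-point energy -18.5 kcal/mol: this step's correction comes to +2.6 kcal/mol. Every vibration keeps some energy even at absolute zero, its zero-point energy; one molecule made from two has more vibrations than the two had together. Across all classes, over 22,029 computed steps in which two molecules become one (none larger than 28 non-hydrogen atoms), around a median of +4.5 kcal/mol, four in five of the corrections lie from +3.4 kcal/mol to +5.6 kcal/mol; for a step whose class is not counted, that gives: electronic reaction energy plus 4.5 kcal/mol, margin 1.1 kcal/mol. That count is mostly of cycloadditions, though, and a whole class of any kind can lie outside its margin. Set apart as this class, 49 counted steps show a median correction of +2.6 kcal/mol, with +2.4 kcal/mol to +2.9 kcal/mol for four in five; this step lies inside that range. For a further step of the class: add 2.6 kcal/mol to its electronic reaction energy to obtain the one with zero-point energy; margin 0.3 kcal/mol, that range's farthest reach from its median; what the margin covers is the correction's spread, not the error of a reaction energy. For this step the count of molecules alone leads to -16.6 kcal/mol, the calculation to -18.5 kcal/mol: a gap of 1.9 kcal/mol, outside the count's margin of 1.1 kcal/mol. With the class's median, -21.1 kcal/mol plus 2.6 kcal/mol, the estimate for this step, -18.5 kcal/mol, meets the computed value to the tenth; on this step the class's rule is the closer of the two.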